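Here is the step, and you can read the groups on its reacting atoms straight off the drawing: `Cc1cccc([C:8](C)=[O+:4][BH-:9](C)C)c1>>Cc1cccc([C@@H:8](C)[O:4][B:9](C)C)c1`. As drawn, from left to right, this step is a hydride shift from boron to carbon in the Lewis adduct of a borane and a carbonyl compound. What sits on C8? You find a methyl group and a benzene ring, and that ring carries a methyl group of its own, meta to C8. What sits on B9? You find two methyl groups and H9, and O4 supplies its fourth bond. Now look at the formal charges in the reactant: plus on O4, minus on B9. The drawn product carries none. Which bonds change? The B9-H9 bond breaks, H9 passes to C8, and the H9-C8 bond forms. In the same step, the C8-O4 double bond drops to a single bond. What do you have at the end? C8 bears four different groups: the former H9, O4, the methyl group and the ring, and the drawing gives this centre one definite configuration. O4 stands between C8 and B9 with two single bonds, and B9 has three bonds. The structures are the gas-phase ones throughout, and a solvent model is laid on them in single-point calculations; the barriers told here are electronic energies, all at B3LYP-D3(BJ)/def2-SVP; the zero of every barrier is the reactant at its lowest located minimum. This step's barrier stands at 15.2 kcal/mol in a conductor-like polarizable continuum model of acetonitrile and at 16.0 kcal/mol in the SMD (solvation model based on density) continuum model of acetonitrile; that makes a shift of +0.8 kcal/mol. Looking at all 257 counted steps of this class, the shifts centre on a median of +0.6 kcal/mol, with eight of ten inside +0.3 kcal/mol to +0.8 kcal/mol; this step, itself counted, lies at the upper edge of that span. If a further step of this class is in question, add 0.6 kcal/mol to its barrier in the conductor-like model of acetonitrile to estimate the one in the SMD model of acetonitrile; the margin that goes with the estimate is 0.3 kcal/mol, the span's greatest distance from the median; such a margin leaves each model's own error aside. Worked through for this step, 15.2 kcal/mol plus 0.6 kcal/mol equals 15.8 kcal/mol; in the SMD model of acetonitrile the calculation finds 16.0 kcal/mol, a distance of 0.2 kcal/mol, inside the margin; with nothing added the gap would be 0.8 kcal/mol.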